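`CCOc1cccc[c:8]1[O:9]/[CH:3]=[N:4]/C`

Reacting atoms first. C8 is a benzene ring carbon and carries O9, and the ring carbon next to C8 carries an ethoxy group. O9 is joined to C3, a carbon with one hydrogen, and C3 is double-bonded to N4, which carries a methyl group. With labels, the step as drawn: `CCOc1cccc[c:8]1[O:9]/[CH:3]=[N:4]/C>>CCOc1cccc[c:8]1[N:4](C)[CH:3]=[O:9]`. As drawn, from left to right, this step is a Chapman rearrangement.

Left side: an aryl formimidate, with the chain O9, C3, N4 hanging off the ring at C8 and a methyl group at its nitrogen end. Right side: a formamide, and its nitrogen N4 is bonded to three carbons: C8 of the ring, C3 and the methyl carbon. C3 there carries its hydrogen and a carbonyl oxygen, O9, which has lost its link to the ring. Reading across the arrow, C8-N4 forms, a new bond from ring carbon to nitrogen, and C8-O9 breaks. C8 passes from O9 to N4, two atoms joined through C3. O9-C3 rises to a double bond, and C3-N4 drops to a single bond.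

The energies are electronic, in the gas phase; one set of geometries, optimised at B3LYP-D3(BJ)/def2-SVP, serves both levels; reaction energies are differences between the reactant and the product, each at its lowest located minimum. The reaction energy of this step is -22.5 kcal/mol at B3LYP-D3(BJ)/def2-SVP, -20.3 kcal/mol at ωB97M-V/def2-TZVP; the shift is +2.2 kcal/mol. In this class, with 151 steps counted, shifts run from 0.0 kcal/mol to +2.1 kcal/mol in eight cases of ten, with a median of +1.2 kcal/mol; among those counted, this step lies over that span. On a further step of the class, the estimate of the reaction energy at ωB97M-V/def2-TZVP is the value at B3LYP-D3(BJ)/def2-SVP plus 1.2 kcal/mol, allowing 1.2 kcal/mol (how far the span above reaches from its median); it is the shift's spread that the margin measures: how near either level comes to the true value is another matter. On this step: -22.5 kcal/mol plus 1.2 kcal/mol gives -21.3 kcal/mol; at ωB97M-V/def2-TZVP the calculation gives -20.3 kcal/mol; 1.0 kcal/mol apart, inside the margin; since the margin is the span's longer side, a step beyond the end nearer the median can still lie inside it.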